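A: Start with the reactant as drawn, `[nH]1[n:3][cH:4][cH:5][c:6]1[C:8]#[CH:1]`. It is a five-membered ring with two adjacent nitrogens, one of them bearing a hydrogen. C6 sits next to that nitrogen and carries the ethynyl group, C8 joined to C1, and C1 bears H1. C5 is the ring neighbour of C6 and has one hydrogen of its own.

B: And the product?

A: The product is drawn as `N1[N:3]=[CH:4][CH2:5][C+:6]1[C:8]#[C-:1]`. The former H1 now stands on C5, which has become a methylene carbon. C6 is drawn with a positive charge, C1 with a negative one.

B: So C1-H1 breaks and C5-H1 forms. What else do the drawings show?

A: C4-N3 rises from an aromatic to a double bond, and C5-C6 and the other ring bonds drop to single bonds. The atoms H1, C1, C8, C6 and C5 make up a ring of five atoms at the transition state.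

B: What would one expect from that alone?

A: The forecaster reasoned that the charge-separated product would lie very high with no medium around it. It reasoned that the transition state should therefore be late. The forecaster thought the bond from the alkyne carbon to hydrogen would have to be stretched a long way, so it expected C1-H1 to change before C5-H1. It expected the linear alkyne and the dearomatized ring to add to the cost, and it guessed a very high barrier. The forecaster pictured no intermediate, so the path should run in one stage.

B: Then let us walk the path. Conventions, please.

A: For the energies, what follows is electronic energy at B3LYP-D3(BJ)/def2-SVP in the gas phase wherever nothing else is named, with each barrier counted from the minimum at the reactant end of the path. For the bonds, by bond order is meant the Wiberg bond order in the IAO basis, by charge the IAO charge.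

B: Where does H1 stand at the start of the stretch?

A: The calculation finds that at 4% of the stretch of the path in which the bonds change the electronic energy at B3LYP-D3(BJ)/def2-SVP in the gas phase is 83.1 kcal/mol above the minimum at the reactant end of the path, with C5-H1 at 1.99 Å (bond order 0.05), C1-H1 at 1.11 Å (0.88).

B: Next I want the top of the profile.

A: The calculation gives a barrier of 103.7 kcal/mol in electronic energy above the minimum at the reactant end of the path at B3LYP-D3(BJ)/def2-SVP in the gas phase. On the same geometries it gives a barrier of 102.3 kcal/mol in electronic energy above the minimum at the reactant end of the path at ωB97M-V/def2-TZVP//B3LYP-D3(BJ)/def2-SVP in the gas phase.

B: And against the estimate?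

A: On the height: the blind forecast of 78.0 kcal/mol for the barrier in electronic energy above the minimum at the reactant end of the path at B3LYP-D3(BJ)/def2-SVP in the gas phase came out 25.7 kcal/mol too low.

B: Where on the path is that summit?

A: By the calculation, the transition state lies at 43% of the stretch of the path in which the bonds change. On its position: the blind forecast that the transition state would be late does not hold: judged by how far the bond changes have come, the transition state is central.

B: How do the two bonds to H1 compare there?

A: At the transition state, C1-H1 and C5-H1 are about equally far along. On the sequence: the blind forecast that C1-H1 would change before C5-H1 along the path stays open: the calculation does not settle it.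

B: Does anything interrupt the path between the two ends?

A: On the shape of the path: the forecast that the path would run in one stage holds: the path runs in one stage.

B: Then look at H1 once more, at the product end of the stretch.

A: There the calculation finds that at 96% of the stretch of the path in which the bonds change the electronic energy at B3LYP-D3(BJ)/def2-SVP in the gas phase is 85.8 kcal/mol above the minimum at the reactant end of the path, with C5-H1 at 1.12 Å (bond order 0.85), C1-H1 at 2.10 Å (0.05).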